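`C[C:5](C)=[CH:3]Br.C1CC1[C:6](=[O:2])[O:7][OH:8]>>C[C:5]1(C)[C@@H:3](Br)[O:8]1.C1CC1[C:6]([OH:2])=[O:7]`

`C[C:5](C)=[CH:3]F.C1CC1[C:6](=[O:2])[O:7][OH:8]>>C[C:5]1(C)[C@H:3](F)[O:8]1.C1CC1[C:6]([OH:2])=[O:7]`

Taken from left to right as drawn, each of the two reactions is an epoxidation of an alkene by a peracid (the Prilezhaev reaction).

In the bromo member and the fluoro member alike, the left-hand side holds the peracid, whose cyclopropyl group is joined to C6. C6 carries O2 by a double bond and O7 by a single bond, O7 is bonded to O8, and O8 is bonded to H8. Beside the peracid stands an alkene with its double bond between C3 and C5, and C5 bears two methyl groups. The right-hand side holds two molecules: an epoxide, whose three-membered ring consists of C3, C5 and O8, and a carboxylic acid with the former H8 on O2. Between the two sides, C5-O8, C3-O8 and H8-O2 form, while O8-H8 and O8-O7 break. C5-C3 drops to a single bond, C6-O2 drops to a single bond, and O7-C6 rises to a double bond. The one group that is changed is the halogen: a bromine atom in the bromo member, a fluorine atom in the fluoro member. On the left-hand side it sits on C3, an alkene carbon whose bonds change. On the right-hand side it sits on C3 as a ring atom of the epoxide.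

The structures of reactants and products were optimised once, at B3LYP-D3(BJ)/def2-SVP, and both levels use them; neither the kind of energy nor the medium changes: each number is an electronic reaction energy in the gas phase; a difference of 1.0 kcal/mol or less is too close to call; above that, the lower reaction energy is the more negative or less positive one; for both members the reaction energy is taken between the separate, relaxed molecules of the two sides, right-hand side less left-hand side.

The bromo member's reaction energy at B3LYP-D3(BJ)/def2-SVP amounts to -50.3 kcal/mol, the fluoro member's to -55.3 kcal/mol; the difference comes to 5.0 kcal/mol, and the lower value belongs to the fluoro member.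

The reaction energies at B3LYP-D3(BJ)/def2-TZVP are -47.7 kcal/mol (the bromo member) and -52.1 kcal/mol (the fluoro member); the difference comes to 4.4 kcal/mol, and the lower value belongs to the fluoro member.

The difference, the fluoro member's reaction energy less the bromo member's, is itself a reaction energy: that of a formal exchange, the fluoro member's reaction run forwards and the bromo member's run backwards.

The bromo member's reaction energy shifts by +2.6 kcal/mol between B3LYP-D3(BJ)/def2-SVP and B3LYP-D3(BJ)/def2-TZVP; the fluoro member's shifts by +3.2 kcal/mol; the difference reads -5.0 kcal/mol at B3LYP-D3(BJ)/def2-SVP and -4.4 kcal/mol at B3LYP-D3(BJ)/def2-TZVP and so changes by 0.6 kcal/mol.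

Within the class (756 counted pairs from 492 reactions), signs aside, the median is 2.8 kcal/mol for a reaction energy's shift and 0.2 kcal/mol for a difference's change, and 0.5 kcal/mol bounds the change in eight pairs out of ten; a lower member is named at B3LYP-D3(BJ)/def2-SVP in 418 pairs; at B3LYP-D3(BJ)/def2-TZVP that member stays lower in 401, gives way in none, and the call is too close in 17; this pair is one of the pairs counted for the class.

Given a further pair from this class, the difference at B3LYP-D3(BJ)/def2-SVP serves as the estimate at B3LYP-D3(BJ)/def2-TZVP, to within 0.5 kcal/mol eight times out of ten; of the 418 ranked pairs the ranking survives in 401; for a single reaction energy the median shift is 2.8 kcal/mol: at least twice a difference's 0.2 kcal/mol; the 0.5 kcal/mol reflects how the differences scatter, not how accurate either level is.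

For this pair the rule is off by 0.6 kcal/mol, a miss outside the 0.5 kcal/mol that covers eight pairs in ten; the fluoro member stays the lower member, at B3LYP-D3(BJ)/def2-SVP and at B3LYP-D3(BJ)/def2-TZVP.

How often such an estimate holds was counted on some computed cases of the class; for further cases it may hold less often.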